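Here is today's step, as drawn: `C/[N:7]=[N+:2](\C)[N-:9]c1ccccc1Cl.Br[C:3]#[CH:4]>>C[N:7]1[N:2](C)[N:9](c2ccccc2Cl)[CH:4]=[C:3]1Br`. Which bonds have to be made, and which have to change? Two bonds form: N7-C3 and N9-C4. No bond breaks outright. N7-N2 drops to a single bond, and C3-C4 goes from a triple bond to a double bond.

Now take the molecules one at a time. On the left you have the azimine `C/[N:7]=[N+:2](\C)[N-:9]c1ccccc1Cl`, a chain of three nitrogens running N7, N2, N9. What sits on that chain? N7 at one end carries a methyl group, and N2 in the middle carries a second methyl group and the formal plus charge. N9 at the other end carries the formal minus charge and a phenyl ring. That ring has a chlorine on the carbon next to the one bonded to N9. Its partner is the alkyne `[CH:4]#[C:3]Br`, which has just two carbons: C3 carries a bromine and C4 carries a hydrogen. On the right stands the product `CN1C(Br)=CN(c2ccccc2Cl)N1C`, with no formal charges left on it.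

As drawn, from left to right, this step is a 1,3-dipolar cycloaddition of an azimine to an alkyne.

Which end of the chain meets which carbon? The methyl-bearing end, N7, meets C3, the carbon with the bromine. The other end, N9, with its chlorophenyl group, meets C4, the carbon with the hydrogen. N2 in the middle takes on no new bond, and it keeps its methyl group.

Now walk round the product for yourself. Start at N7, then go on to N2, N9, C4 and C3, and you are back at N7. That makes a five-membered ring with three nitrogens in a row, closed by the two new bonds. What do you find on it? Each of the three nitrogens carries one group: methyl on N7, methyl on N2, chlorophenyl on N9. The bromine has stayed on C3, right beside N7, and the hydrogen has stayed on C4, right beside N9. C3-C4 is the one double bond of the ring as drawn.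

At the saddle point of this step, the reacting atoms N7, N2, N9, C4 and C3 form a ring of five atoms.

Energies are electronic, at B3LYP-D3(BJ)/def2-SVP in the gas phase, counted from the complex of the two partners; how far a bond has come means the share made of its change in Wiberg bond order between the path's two ends. The barrier comes to 17.3 kcal/mol, the reaction energy to -45.7 kcal/mol. At the saddle point N7-C3 measures 2.11 Å (bond order 0.35) and N9-C4 measures 2.22 Å (bond order 0.29). There the two forming bonds have come 31% of their way on the mean; in its class, 158 steps computed alike, the median is 30% and eight of ten lie between 28% and 32%: this step lies at the upper edge of that span, within a point of its end. Of these steps the half with a reaction energy of -51.5 kcal/mol or under has its saddle points at a median of 29%, the other half at 30%: within a point of each other: in this class the two halves do not part; this step is of the less downhill half. Its class beside two others computed alike, in the order of their median reaction energies; each gives that median and the median of how far the bonds have come at the saddle points: this step's class, 158 steps: -51.5 kcal/mol, 30%; a [3,3]-sigmatropic rearrangement of an allylic cyanate or thiocyanate to an isocyanate or isothiocyanate, 162 steps: -29.8 kcal/mol, 38%; a Nazarov cyclisation, 34 steps: -2.8 kcal/mol, 45%. A next step of this step's class has 2 points to allow for around the class's median: eight of ten or more of its steps keep within that.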